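`CO/[C:7]([CH3:5])=[CH:1]/[C:6](C)=[O:9]>>CO[C:7](=[CH2:5])/[CH:1]=[C:6](/C)[OH:9]`

`C[C:6](=[O:9])/[CH:1]=[C:7](/C1CCC1)[CH3:5]>>C/[C:6]([OH:9])=[CH:1]/[C:7](C1CCC1)=[CH2:5]`

The two reactions drawn here belong to one class: read from left to right, each is a [1,5] sigmatropic shift of hydrogen from a methyl group, cis to the carbonyl group, to the oxygen of an enone or enal, giving a dienol.

The methoxy member and the cyclobutyl member share one reacting chain, and the same change runs through it. In each, C6 holds a methyl group and the carbonyl oxygen O9, and it is joined to the alkene carbon C1. C1 carries one hydrogen and is double-bonded to C7. C7 holds the methyl carbon C5, and H5 is the hydrogen on C5 that takes part.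

In the one step drawn, the H5-C5 bond breaks and the H5-O9 bond forms. Along the chain, C5-C7 rises to a double bond, C7-C1 drops to a single bond, C1-C6 rises to a double bond and C6-O9 drops to a single bond.

The changed group is the third substituent on C7. In the methoxy member it is a methoxy group, attached through its oxygen; in the cyclobutyl member it is a cyclobutyl group, attached through a ring carbon. That ring has four carbons. C7 keeps its three neighbours while its double bond changes partner from C1 to C5, and it is directly bonded to C5, the carbon that loses H5.

Each product ends in a methylene group at C5 and carries a hydroxyl group, O9 with the former H5, on C6; the methoxy group or the cyclobutyl ring stays on C7.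

The zero of both barriers is the reactant at its lowest located minimum; gaps of 1.0 kcal/mol or less are left uncalled; one set of geometries, from B3LYP-D3(BJ)/def2-SVP, serves both kinds of energy, and the harmonic frequencies come from there too; the level and the medium stay the same throughout: B3LYP-D3(BJ)/def2-SVP, in the gas phase; for the free energies every molecule counts as an ideal gas at 1 atm and 298.15 K.

For the methoxy member the barrier in electronic energy is 27.3 kcal/mol, for the cyclobutyl member it is 28.0 kcal/mol; at 0.7 kcal/mol apart the two are too close to call.

In free energy, the methoxy member has a barrier of 25.9 kcal/mol and the cyclobutyl member one of 27.0 kcal/mol, a gap of 1.1 kcal/mol with the methoxy member as the lower.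

The change from electronic energy to free energy moves the methoxy member's barrier by -1.4 kcal/mol and the cyclobutyl member's by -1.0 kcal/mol: the gap (the cyclobutyl member's barrier less the methoxy member's) goes from +0.7 kcal/mol to +1.1 kcal/mol and so moves by 0.4 kcal/mol.

Taking the counted pairs of the class together, 148 pairs of 120 reactions, barriers move by 1.6 kcal/mol in the median, gaps by 0.2 kcal/mol, each taken without its sign; in eight of ten pairs the gap moves by 0.4 kcal/mol at most; taken over the 54 pairs whose gap is called in electronic energy: the same order in free energy in 45, the other order in none, too close to call in 9; this pair is among those counted.

When a further pair of the class is taken up, the gap in free energy is estimated as the gap in electronic energy, plus or minus 0.4 kcal/mol in eight cases of ten; a barrier by itself moves by 1.6 kcal/mol in the median, at least twice as far as a gap (0.2 kcal/mol); these numbers are on the change of the kind of energy alone, not on how true the harmonic treatment is.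

Here the gap moves by 0.4 kcal/mol, which is within the allowance of 0.4 kcal/mol; in electronic energy the two are too close to call; in free energy the methoxy member has the lower barrier.

How often such an estimate holds was counted on some computed cases of the class; for further cases it may hold less often.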